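`C[C@H](N[CH:12]=[O:11])[CH2:3][OH:13]>>C[C@H](N[CH2:12][OH:11])[CH:3]=[O:13]` is the first reaction and `C[NH:10][C@H:5](N)[C@@H:14](C)[O:1]O>>C[NH:10][C@@H:14](C)[C@H:5](N)[O:1]O` is the second reaction. Which of the two has the higher barrier, the double hydrogen shift from an alcohol carbon and its hydroxyl group onto a formyl group or the exchange of a methylamino and a hydroperoxy group between two neighbouring carbons, and is the gap between them the same in electronic energy and in free energy?

The reactant of the first reaction, `C[C@H](N[CH:12]=[O:11])[CH2:3][OH:13]`, is a short chain built on one stereocentre. That carbon carries a methyl group, a hydrogen, a nitrogen and the carbon C3. The nitrogen belongs to a secondary formamide: it bears one hydrogen and the formyl carbon C12, which is double-bonded to O11 and holds one hydrogen of its own. C3 is the carbon of a primary alcohol; it holds two hydrogens, of which the one that moves is called H3, and the oxygen O13, whose hydrogen is H13. Along the chain, C3, the stereocentre, the nitrogen and C12 stand in a row, and both the alcohol end and the formyl end belong to one molecule. Two bonds break and two form. C3-H3 breaks and C12-H3 forms: a hydrogen leaves the alcohol carbon and ends on the formyl carbon. O13-H13 breaks and O11-H13 forms: the hydroxyl hydrogen passes to the formyl oxygen. C3-O13 rises to a double bond, and C12-O11 drops to a single bond. The six reacting atoms C3, H3, C12, O11, H13 and O13 form a ring at the transition state. The product `C[C@H](N[CH2:12][OH:11])[CH:3]=[O:13]` has an aldehyde at C3 where the alcohol stood, and at C12 a hydroxymethyl group on nitrogen where the formyl group stood. In the balance of hydrogen, the alcohol end is oxidised and the formyl end is reduced inside one molecule. The methyl group, the stereocentre and the bond from nitrogen to its hydrogen are drawn alike on both sides.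

The reactant of the second reaction, `C[NH:10][C@H:5](N)[C@@H:14](C)[O:1]O`, has two neighbouring stereocentres, C5 and C14. C5 carries a hydrogen, a primary amino group and the nitrogen N10 of a methylamino group; two nitrogens stand on this one carbon. C14 carries a hydrogen, a methyl group and O1, the inner oxygen of a hydroperoxy group, whose outer oxygen holds the hydrogen. C5-N10 breaks and C14-N10 forms: the methylamino group moves to the neighbouring carbon. C14-O1 breaks and C5-O1 forms: the hydroperoxy group moves the opposite way. The reacting atoms C5, N10, C14 and O1 form a ring of four at the transition state. The product `C[NH:10][C@@H:14](C)[C@H:5](N)[O:1]O` has the hydroperoxy group and the primary amino group on C5, and the methylamino group beside the methyl group on C14. Every hydrogen stays on the atom that held it at the start, the oxygen-oxygen bond is kept, and all bonds are drawn single on both sides.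

Read side by side, both drawings show two bonds breaking and two forming within one molecule, a ring of reacting atoms, and a product made of the same atoms as its reactant. They part in several respects. The ring of reacting atoms counts six in the first reaction and four in the second. The first reaction turns two functional groups into two others, alcohol and formamide into aldehyde and hydroxymethyl amine; the second keeps its groups and changes their places. The first reaction moves a double bond from one carbon-oxygen pair to another; the second has none to move. The first molecule holds one nitrogen and two oxygens, the second two nitrogens and two oxygens. On the moving atoms and the count of molecules, in the first reaction a hydrogen is among the atoms whose bonds form or break, in the second reaction none is; both start from one molecule and end as one.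

Each barrier is counted from the minimum at the reactant end of the path; all stand at ωB97M-V/def2-TZVP on geometries from B3LYP-D3(BJ)/def2-SVP in the gas phase. A frequency calculation at B3LYP-D3(BJ)/def2-SVP gives the zero-point and thermal terms; the temperature is 298.15 K. The barrier of the first reaction, kind by kind, in kcal/mol: 61.5 (electronic energy), 56.8 (with zero-point energy), 56.1 (enthalpy), 57.7 (free energy, harmonic, 1 atm), 57.5 (free energy, low modes after Grimme, 1 M). The barrier of the second reaction, kind by kind, in kcal/mol: 65.3 (electronic energy), 62.6 (with zero-point energy), 62.8 (enthalpy), 62.4 (free energy, harmonic, 1 atm), 62.4 (free energy, low modes after Grimme, 1 M). A move of the standard state from 1 atm to 1 M changes neither free-energy barrier: one species goes in and one saddle point comes out in each reaction. The low modes' treatment after Grimme moves the first reaction's barrier by about -0.2 and the second's by about -0.1 kcal/mol in the last step, apart from the standard state.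

Between the hydrogen shift onto the formyl group and the exchange of two groups on neighbouring carbons, the second reaction's barrier is the higher in both: by 3.8 kcal/mol in electronic energy and by 4.9 kcal/mol in free energy (low modes after Grimme, 1 M), a gap wider by 1.1 kcal/mol. Among shifts of hydrogen through a ring of six, -4.7 kcal/mol is the first reaction's zero-point step; the 1,084 reactions from one molecule with a hydrogen among the atoms whose bonds form or break, whose changing bonds close a ring of six, have a median of -3.9, with the first tenth at -5.4 and the last at -2.1 kcal/mol: it lies between the two tenths. For the swap of methylamino and hydroperoxy group, the second reaction's zero-point step, -2.7 kcal/mol, lies between the first and the last tenth of the 2,894 reactions from one molecule with no hydrogen among the atoms whose bonds form or break, whose changing bonds close a ring of four: median -1.9, first and last tenth -3.3 and -0.8 kcal/mol. Taking the hydrogen shift and the group exchange in turn, zero-point energy shifts the first reaction's barrier by -4.7 and the second reaction's by -2.7 kcal/mol; 2.0 kcal/mol lies between the two steps, and the lower one is the first reaction's. Nine bonds to hydrogen can be counted in the drawn formamide alcohol and twelve in the drawn hydroperoxide; above 2,500 cm-1 the first reaction has nine modes in the reactant and seven at the saddle point, the second twelve and twelve; in both the first count equals the number of bonds to hydrogen atoms. C3-H3 and O13-H13 break on the way to the aldehyde, and of the two zero-point steps the modes above 2,500 cm-1 give -9.4 in the first reaction and +0.3 kcal/mol in the second, 9.7 kcal/mol apart, the lower in the first reaction; all other modes together give +4.7 in the first and -3.0 kcal/mol in the second. As in 79 of 100 pairs of this kind, the reaction with a hydrogen among the atoms whose bonds form or break has the lower zero-point step. The modes above 2,500 cm-1 are the stretches of the bonds to hydrogen; in the first reaction the two bonds to hydrogen that break have no such stretch at the saddle point, and these stretches' zero-point energy comes off the barrier.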